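`O=C(c1ccc([C:8]#[N+:1][S-:4])cc1)C(F)(F)F.C[CH:3]=[CH2:5]`

Let us start with what sits on the reacting atoms. C8 carries a benzene ring, and across that ring, at the para position, stands a trifluoroacetyl group. C8 is triply bonded to N1, and S4 hangs on N1 as the terminal atom. In the other molecule a double bond joins C3, which bears a methyl group, to C5, a plain methylene end. The whole step as drawn is `O=C(c1ccc([C:8]#[N+:1][S-:4])cc1)C(F)(F)F.C[CH:3]=[CH2:5]>>C[C@H:3]1[C:8](c2ccc(C(=O)C(F)(F)F)cc2)=[N:1][S:4][CH2:5]1`. The step drawn here, read from left to right, is a 1,3-dipolar cycloaddition of a nitrile sulfide to an alkene. To name the molecules on the board, partner A is `O=C(c1ccc([C:8]#[N+:1][S-:4])cc1)C(F)(F)F`, which bears N1, S4 and C8, and partner B is `[CH2:5]=[CH:3]C`, which bears C3 and C5.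

What has to change? Two bonds form, C8-C3 and S4-C5. C3-C5 drops to a single bond, and C8-N1 is drawn triple on the left and double on the right. The product as drawn holds a five-membered ring. One convention before we go on: by bond order is meant the Wiberg bond order in the IAO basis, by charge the IAO charge, at B3LYP-D3(BJ)/def2-SVP.

Now, what might one foresee from these structures alone? The forecaster reasoned that the trifluoroacetyl group would lower the empty orbital of partner A and make C8 the electrophilic end, and that partner B would act as the donor. It judged nitrile sulfides to be reactive dipoles with a small orbital gap to simple alkenes, and it guessed the barrier from that. The forecaster expected the short final carbon-carbon bond and a strong orbital match at C8 to pull the C8-C3 contact in. It thought sulfur large and diffuse, and it expected a long S4-C5 contact. The forecaster expected C8-C3 to be further along than S4-C5, since the electrophilic carbon end should engage the alkene first while the soft sulfur should lag.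

So let us go to the saddle point, which has a single imaginary frequency of 340i cm-1. The optimised structure there has C8-C3 at 2.28 Å and S4-C5 at 2.73 Å at the transition state. For the carbon-carbon contact, the forecast of 2.25 Å for C8-C3 is 0.03 Å shorter than the calculated value and counts as a hit. The forecast of 2.55 Å for S4-C5 is 0.18 Å shorter than the calculated value. Where do these contacts end up? The path finishes with C8-C3 at 1.53 Å at the product end of the path and S4-C5 at 1.85 Å.

How far has each new bond come at the saddle point? C8-C3 stands at 28% of its change in bond order at the transition state, and S4-C5 stands at 26% of its change in bond order. In absolute terms, the bond order of C8-C3 at the transition state, 0.27, and that of S4-C5, 0.26, are about the same. Beside that pair, the calculation has C8-N1 with a bond order of 2.09 at the transition state and C3-C5 with a bond order of 1.66. The blind forecast that C8-C3 would be further along than S4-C5 at the transition state stays open: the calculation does not settle it.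

Where between the two ends does that put us? This is an early transition state, and the path has a single stage.

That leaves the heights, and we fix the convention for them: barriers are counted from the separated molecules; unless something else is named they are given in electronic energy, in the gas phase, at ωB97M-V/def2-TZVP//B3LYP-D3(BJ)/def2-SVP. For this step the calculation finds a barrier in electronic energy above the separated molecules at ωB97M-V/def2-TZVP//B3LYP-D3(BJ)/def2-SVP in the gas phase that comes to 9.8 kcal/mol. The blind forecast of 10.0 kcal/mol for the barrier in electronic energy above the separated molecules at ωB97M-V/def2-TZVP//B3LYP-D3(BJ)/def2-SVP in the gas phase lies 0.2 kcal/mol over the calculated value and counts as a hit. And where does the step end? Past the saddle point we arrive at the ring, with a reaction energy of -54.0 kcal/mol in electronic energy between the separate, relaxed molecules of the two sides at ωB97M-V/def2-TZVP//B3LYP-D3(BJ)/def2-SVP in the gas phase.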